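The bonds that have to be made and broken are those of `C[C:2](C)=[N+:8](C(F)F)[B-:3](F)(F)[CH2:9][CH:1]=[CH2:5]>>C[C:2](C)([CH2:5][CH:1]=[CH2:9])[N:8](C(F)F)[B:3](F)F`: C5-C2 forms and C9-B3 breaks. As drawn, from left to right, this step is a transfer of the allyl group from boron to the imine carbon within the adduct of an allylborane with an imine, over a ring of six, giving an aminoborane.

The left side is a single neutral molecule drawn with two formal charges, a plus on N8 and a minus on B3, and these two atoms are directly bonded. B3 carries two fluorine atoms as well as the allyl group, which is attached through C9. Along that group the carbons run C9, C1, C5, with a single bond between C9 and C1 and a double bond between C1 and C5, and C5 is a terminal methylene carbon. N8 is joined to C2 by a double bond and bears a difluoromethyl group, while C2 bears two methyl groups.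

The right side is again a single molecule, this one drawn with no formal charges. C5-C1 drops to a single bond and C1-C9 rises to a double bond. C9, bound to boron on the left, is a terminal alkene carbon on the right, and C5, a terminal alkene carbon on the left, is the carbon bound to C2 on the right. B3 has lost its bond to carbon and keeps its two fluorine atoms. N8-C2 drops to a single bond, and C2 has four single bonds, to N8, to C5 and to the two methyl carbons.

For both reaction energies the reactant side's energy is taken off the product side's: a difference between the reactant and the product, each at its lowest located minimum; throughout this class one molecule becomes another; the level is B3LYP-D3(BJ)/def2-SVP in the gas phase, for geometries and harmonic frequencies too. The electronic reaction energy of this step, -21.3 kcal/mol, becomes -19.1 kcal/mol with zero-point energy: the correction amounts to +2.2 kcal/mol. The correction is a change in zero-point energy, the energy that every vibration keeps even at absolute zero: no molecule is gained or lost here, so the correction reflects stiffer or softer vibrations, not more or fewer of them. Whatever the class, over 14,077 computed steps in which one molecule becomes another, the largest with 26 non-hydrogen atoms, 0.0 kcal/mol is the median correction, and from -0.9 kcal/mol to +1.8 kcal/mol lie four in five; for a step whose class is not counted, that gives: the electronic reaction energy as it stands, margin 1.8 kcal/mol. Within the class, over 42 counted steps, the correction has its median at +1.8 kcal/mol; +1.4 kcal/mol to +2.2 kcal/mol holds four of five; the step told here stands at the upper end of that range. With the class known, add 1.8 kcal/mol to a further step's electronic reaction energy to get the one with zero-point energy, with a margin of 0.4 kcal/mol (how far that range reaches from its median); what the margin covers is the correction's spread, not the error of a reaction energy. Worked on this step, the rule by the count of molecules keeps -21.3 kcal/mol; computed: -19.1 kcal/mol; 2.2 kcal/mol apart, outside the count's margin of 1.8 kcal/mol. The class's rule on this step: -21.3 kcal/mol plus 1.8 kcal/mol gives -19.5 kcal/mol, 0.4 kcal/mol from the computed -19.1 kcal/mol, inside the class's margin of 0.4 kcal/mol; the nearer estimate is the class's.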